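I look at the drawing: `CC(C)[C@@H:3]([CH:4]=[CH2:1])[S:5][C:2]#[N:6]>>CC(C)/[CH:3]=[CH:4]\[CH2:1][N:6]=[C:2]=[S:5]`. C3 carries an isopropyl group and a hydrogen. C3 is also bonded to S5 and to C4. C4 is double-bonded to C1, a methylene end. S5 carries the cyano group, with C2 triple-bonded to N6. Now I read the right side. N6 stands on C1, and S5 is bonded to C2 alone. So N6-C1 forms and S5-C3 breaks. C3-C4 rises to a double bond. C4-C1 drops to a single bond. C2-S5 rises to a double bond. N6-C2 goes from triple to double as drawn. The step drawn here, read from left to right, is a [3,3]-sigmatropic rearrangement of an allylic cyanate or thiocyanate to an isocyanate or isothiocyanate. At the saddle point the reacting atoms form a ring of six atoms: C1, C4, C3, S5, C2 and N6.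

The structures of the saddle point and of the minima on both sides come from one optimisation, at B3LYP-D3(BJ)/def2-SVP. Every other level here is a single point on those structures. Three questions stand open. How high is the barrier at each level? Where does the product lie against the reactant at each level? How far does each barrier stand from the one at the geometry's own level?

Before any energy, I fix the terms: here the level is B3LYP-D3(BJ)/def2-SVP in the gas phase, energies are told in electronic energy and a barrier is measured from the reactant at its lowest located minimum, save where something else is named.

I begin with the geometry's own level. This step has a 17.7 kcal/mol barrier above the reactant at its lowest located minimum, in electronic energy at B3LYP-D3(BJ)/def2-SVP in the gas phase. Now I keep the functional and take another basis set. The calculation gives a 16.6 kcal/mol barrier above the reactant at its lowest located minimum, in electronic energy at B3LYP-D3(BJ)/6-31G(d)//B3LYP-D3(BJ)/def2-SVP in the gas phase. Next comes another functional, with two basis sets. The first of them brings a 24.6 kcal/mol barrier above the reactant at its lowest located minimum, in electronic energy at M06-2X/6-31G(d)//B3LYP-D3(BJ)/def2-SVP in the gas phase. The second brings a 25.2 kcal/mol barrier above the reactant at its lowest located minimum, in electronic energy at M06-2X/6-311+G(d,p)//B3LYP-D3(BJ)/def2-SVP in the gas phase. Two levels remain, each with its own functional. One of them assigns the step a 26.1 kcal/mol barrier above the reactant at its lowest located minimum, in electronic energy at ωB97X-D/def2-TZVP//B3LYP-D3(BJ)/def2-SVP in the gas phase. The other assigns it a 26.7 kcal/mol barrier above the reactant at its lowest located minimum, in electronic energy at ωB97M-V/def2-TZVP//B3LYP-D3(BJ)/def2-SVP in the gas phase.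

Now the product against the reactant, level by level, in the same order. I start with a reaction energy that comes to -11.7 kcal/mol between the reactant and the product, each at its lowest located minimum, in electronic energy at B3LYP-D3(BJ)/def2-SVP in the gas phase. Next I write down a reaction energy that comes to -9.6 kcal/mol between the reactant and the product, each at its lowest located minimum, in electronic energy at B3LYP-D3(BJ)/6-31G(d)//B3LYP-D3(BJ)/def2-SVP in the gas phase. The pair with the second functional has a reaction energy that comes to -6.7 kcal/mol between the reactant and the product, each at its lowest located minimum, in electronic energy at M06-2X/6-31G(d)//B3LYP-D3(BJ)/def2-SVP in the gas phase. Its partner has a reaction energy that comes to -5.0 kcal/mol between the reactant and the product, each at its lowest located minimum, in electronic energy at M06-2X/6-311+G(d,p)//B3LYP-D3(BJ)/def2-SVP in the gas phase. The last two entries are a reaction energy that comes to -7.2 kcal/mol between the reactant and the product, each at its lowest located minimum, in electronic energy at ωB97X-D/def2-TZVP//B3LYP-D3(BJ)/def2-SVP in the gas phase. And then a reaction energy that comes to -3.4 kcal/mol between the reactant and the product, each at its lowest located minimum, in electronic energy at ωB97M-V/def2-TZVP//B3LYP-D3(BJ)/def2-SVP in the gas phase.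

That leaves the third question. I set each barrier against the one at the geometry's own level, keeping the order. I take the other basis set under the same functional. From B3LYP-D3(BJ)/def2-SVP to B3LYP-D3(BJ)/6-31G(d)//B3LYP-D3(BJ)/def2-SVP the barrier, counted from the reactant at its lowest located minimum, falls by 1.1 kcal/mol; both barriers are in electronic energy in the gas phase. I move on to the second functional and its two basis sets. From B3LYP-D3(BJ)/def2-SVP to M06-2X/6-31G(d)//B3LYP-D3(BJ)/def2-SVP the barrier, counted from the reactant at its lowest located minimum, rises by 6.9 kcal/mol; both barriers are in electronic energy in the gas phase. From B3LYP-D3(BJ)/def2-SVP to M06-2X/6-311+G(d,p)//B3LYP-D3(BJ)/def2-SVP the barrier, counted from the reactant at its lowest located minimum, rises by 7.5 kcal/mol; both barriers are in electronic energy in the gas phase. I finish with the two remaining levels. From B3LYP-D3(BJ)/def2-SVP to ωB97X-D/def2-TZVP//B3LYP-D3(BJ)/def2-SVP the barrier, counted from the reactant at its lowest located minimum, rises by 8.4 kcal/mol; both barriers are in electronic energy in the gas phase. From B3LYP-D3(BJ)/def2-SVP to ωB97M-V/def2-TZVP//B3LYP-D3(BJ)/def2-SVP the barrier, counted from the reactant at its lowest located minimum, rises by 9.0 kcal/mol; both barriers are in electronic energy in the gas phase.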